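How high is the barrier for this hydrogen loss, when one saddle point seems to carry several different numbers?

Good question, so let us take it slowly and begin with the drawing: `CN1[CH2:1][C:2](c2ccccc2F)=[C:5](C)[CH2:3]1>>Cn1[cH:1][c:2](-c2ccccc2F)[c:5](C)[cH:3]1.[H][H]`. C1 and C3 each carry a hydrogen that leaves, H1 on C1 and H3 on C3. Both carbons are bonded to the ring nitrogen, which bears a methyl group. C1 is joined to C2, which bears the fluorophenyl group. C3 is joined to C5, which bears the second methyl group. The bonds H1-C1 and C3-H3 break, and H1-H3 forms. In the ring, C1-C2 and C5-C3 gain double-bond character, and C2-C5 drops to a single bond.

The step drawn here, read from left to right, is a loss of dihydrogen from a five-membered ring (a 1,4-elimination across the ring).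

The forecaster reasoned that two carbon-hydrogen bonds must stretch in a single transition state as the hydrogens approach across the ring. The forecaster expected the new aromatic ring to bring a smaller gain than a six-membered carbocyclic ring, and it reasoned that this would push the barrier up. The forecaster reasoned that the step would pay two strong carbon-hydrogen bonds for one hydrogen-hydrogen bond and one pi bond. The products should then lie above the reactant in electronic energy.

Now we need a convention for the count. What follows is electronic energy at ωB97M-V/def2-TZVP on geometries from B3LYP-D3(BJ)/def2-SVP in the gas phase wherever nothing else is named, with each barrier counted from the reactant at its lowest located minimum. Bare electronic energy is the place to start, and the calculation finds a barrier in electronic energy above the reactant at its lowest located minimum at ωB97M-V/def2-TZVP//B3LYP-D3(BJ)/def2-SVP in the gas phase that comes to 48.5 kcal/mol. The blind forecast of 48.0 kcal/mol for the barrier in electronic energy above the reactant at its lowest located minimum at ωB97M-V/def2-TZVP//B3LYP-D3(BJ)/def2-SVP in the gas phase lies 0.5 kcal/mol under the calculated value and counts as a hit.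

Now walk through the kinds of energy, one at a time. Zero-point energy comes in with a barrier in electronic energy with zero-point energy above the reactant at its lowest located minimum at ωB97M-V/def2-TZVP//B3LYP-D3(BJ)/def2-SVP in the gas phase that comes to 44.0 kcal/mol. Enthalpy is the next kind, with a barrier in enthalpy above the reactant at its lowest located minimum at ωB97M-V/def2-TZVP//B3LYP-D3(BJ)/def2-SVP in the gas phase that comes to 43.5 kcal/mol. Free energy comes after it, with a barrier in free energy (harmonic, 1 atm) above the reactant at its lowest located minimum at ωB97M-V/def2-TZVP//B3LYP-D3(BJ)/def2-SVP in the gas phase that comes to 44.7 kcal/mol. A different treatment of the low modes brings a barrier in free energy (low modes after Grimme, 1 atm) above the reactant at its lowest located minimum at ωB97M-V/def2-TZVP//B3LYP-D3(BJ)/def2-SVP in the gas phase that comes to 44.5 kcal/mol.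

The standard state of a free energy for a dissolved species is the reference concentration at which its molecules are counted. On that footing the two free energies stand as a barrier in free energy (harmonic, 1 M) above the reactant at its lowest located minimum at ωB97M-V/def2-TZVP//B3LYP-D3(BJ)/def2-SVP in the gas phase that comes to 44.7 kcal/mol and a barrier in free energy (low modes after Grimme, 1 M) above the reactant at its lowest located minimum at ωB97M-V/def2-TZVP//B3LYP-D3(BJ)/def2-SVP in the gas phase that comes to 44.5 kcal/mol.

You may also ask where the count begins. The minimum at the reactant end of the path offers a starting point of its own, with a barrier in electronic energy above the minimum at the reactant end of the path at ωB97M-V/def2-TZVP//B3LYP-D3(BJ)/def2-SVP in the gas phase that comes to 48.5 kcal/mol.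

That leaves the question of where the step leads. The path ends with a reaction energy of 4.2 kcal/mol in electronic energy between the minima at the two ends of the path at B3LYP-D3(BJ)/def2-SVP in the gas phase. The same path also shows a reaction energy of 6.5 kcal/mol in electronic energy between the minima at the two ends of the path at ωB97M-V/def2-TZVP//B3LYP-D3(BJ)/def2-SVP in the gas phase. The separated products show a reaction energy of 8.2 kcal/mol in electronic energy between the separate, relaxed molecules of the two sides at ωB97M-V/def2-TZVP//B3LYP-D3(BJ)/def2-SVP in the gas phase. For that last quantity, the blind forecast of 5.0 kcal/mol for the reaction energy in electronic energy between the separate, relaxed molecules of the two sides at ωB97M-V/def2-TZVP//B3LYP-D3(BJ)/def2-SVP in the gas phase lies 3.2 kcal/mol under the calculated value.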